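In `C[S:6]c1c(F)c(F)c(F)c(F)c1F` the sulfur atom S6 carries a methyl group and a ring of six carbons with five fluorines on it. In `C[C:4](=[O:5])[O:2][OH:1]` the atom C4 bears a methyl group and the carbonyl oxygen O5, and it is joined through O2 to O1, which carries H1.

What has to change on the way to `C[S@:6](=[O:1])c1c(F)c(F)c(F)c(F)c1F` and `C[C:4](=[O:2])[OH:5]`? S6-O1 forms, H1-O5 forms, O1-H1 breaks and O1-O2 breaks. O2-C4 rises to a double bond, and C4-O5 drops to a single bond. The hydrogen H1 thus ends on the oxygen that was the carbonyl oxygen, and O1 ends on sulfur.

Where do the geometries come from? The saddle point of this step and the minima on both sides were optimised at B3LYP-D3(BJ)/def2-SVP in the gas phase. Every other level named below is a single point on those geometries.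

How high is the barrier at each level? Unless something else is named, an energy here is an electronic energy at B3LYP-D3(BJ)/def2-SVP in the gas phase, and a barrier is counted from the separated molecules. For the level of the optimisation, the calculation yields a barrier in electronic energy above the separated molecules at B3LYP-D3(BJ)/def2-SVP in the gas phase that comes to 10.6 kcal/mol. The opening single point brings a barrier in electronic energy above the separated molecules at B3LYP/6-31G(d)//B3LYP-D3(BJ)/def2-SVP in the gas phase that comes to 14.1 kcal/mol. Next stands a barrier in electronic energy above the separated molecules at M06-2X/6-311+G(d,p)//B3LYP-D3(BJ)/def2-SVP in the gas phase that comes to 23.0 kcal/mol. A change of basis set brings a barrier in electronic energy above the separated molecules at M06-2X/def2-TZVP//B3LYP-D3(BJ)/def2-SVP in the gas phase that comes to 23.7 kcal/mol. Another single point comes out with a barrier in electronic energy above the separated molecules at ωB97X-D/def2-TZVP//B3LYP-D3(BJ)/def2-SVP in the gas phase that comes to 20.5 kcal/mol. The list of barriers closes with a barrier in electronic energy above the separated molecules at ωB97M-V/def2-TZVP//B3LYP-D3(BJ)/def2-SVP in the gas phase that comes to 20.6 kcal/mol.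

What does the whole step come to, from reactants to products? In the same order of levels, the calculation begins with a -24.8 kcal/mol reaction energy in electronic energy between the separate, relaxed molecules of the two sides at B3LYP-D3(BJ)/def2-SVP in the gas phase. Beside it stands a -24.9 kcal/mol reaction energy in electronic energy between the separate, relaxed molecules of the two sides at B3LYP/6-31G(d)//B3LYP-D3(BJ)/def2-SVP in the gas phase. The next entry is a -26.9 kcal/mol reaction energy in electronic energy between the separate, relaxed molecules of the two sides at M06-2X/6-311+G(d,p)//B3LYP-D3(BJ)/def2-SVP in the gas phase. The change of basis set brings a -37.4 kcal/mol reaction energy in electronic energy between the separate, relaxed molecules of the two sides at M06-2X/def2-TZVP//B3LYP-D3(BJ)/def2-SVP in the gas phase. Then comes a -39.1 kcal/mol reaction energy in electronic energy between the separate, relaxed molecules of the two sides at ωB97X-D/def2-TZVP//B3LYP-D3(BJ)/def2-SVP in the gas phase. The series closes with a -38.1 kcal/mol reaction energy in electronic energy between the separate, relaxed molecules of the two sides at ωB97M-V/def2-TZVP//B3LYP-D3(BJ)/def2-SVP in the gas phase.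

How far does each single-point barrier lie from the barrier at the level of the optimisation? Taking the single points in turn, in electronic energy in the gas phase, the change from B3LYP-D3(BJ)/def2-SVP to B3LYP/6-31G(d)//B3LYP-D3(BJ)/def2-SVP raises the barrier, counted from the separated molecules, by 3.4 kcal/mol. Next, in electronic energy in the gas phase, the change from B3LYP-D3(BJ)/def2-SVP to M06-2X/6-311+G(d,p)//B3LYP-D3(BJ)/def2-SVP raises the barrier, counted from the separated molecules, by 12.3 kcal/mol. With the change of basis set, in electronic energy in the gas phase, the change from B3LYP-D3(BJ)/def2-SVP to M06-2X/def2-TZVP//B3LYP-D3(BJ)/def2-SVP raises the barrier, counted from the separated molecules, by 13.1 kcal/mol. Then, in electronic energy in the gas phase, the change from B3LYP-D3(BJ)/def2-SVP to ωB97X-D/def2-TZVP//B3LYP-D3(BJ)/def2-SVP raises the barrier, counted from the separated molecules, by 9.8 kcal/mol. Finally, in electronic energy in the gas phase, the change from B3LYP-D3(BJ)/def2-SVP to ωB97M-V/def2-TZVP//B3LYP-D3(BJ)/def2-SVP raises the barrier, counted from the separated molecules, by 9.9 kcal/mol.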